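The groups at the reacting atoms can be read off the drawing: `O=[C:9]([CH:4]=[N+:8]=[N-:7])[CH2:6]c1cccnc1>>[N:7]#[N:8].O=[C:9]=[CH:4][CH2:6]c1cccnc1`. The step drawn here, read from left to right, is a Wolff rearrangement. On the left stands one molecule, `[N-:7]=[N+:8]=[CH:4][C:9](=O)[CH2:6]c1cccnc1`, a diazo ketone. C4 carries one hydrogen, the diazo nitrogens and the carbonyl carbon C9. N8 is the inner nitrogen, with a formal plus charge, and N7 is the outer one, with a formal minus charge. C9 holds the carbonyl oxygen and two carbon neighbours, C4 on one side and the methylene carbon C6 on the other. C6 bears two hydrogens and a pyridine ring, joined through a ring carbon with one ring atom between it and the ring nitrogen. On the right stand two molecules: `[N:7]#[N:8]`, the nitrogen molecule made of N7 and N8, and `O=[C:9]=[CH:4][CH2:6]c1cccnc1`, a ketene. The C4-N8 bond breaks, and so does the C6-C9 bond. The C6-C4 bond is new: C6 passes from C9 to C4. C9-C4 rises to a double bond. N8-N7, drawn as a double bond in the reactant, is a triple bond in the product. In the ketene, C4 carries its hydrogen, C9 and C6, and C9 has only the oxygen and C4 as neighbours. Both levels are run on one set of geometries, from B3LYP-D3(BJ)/def2-SVP; all energies are electronic energies in the gas phase; reaction energies are differences between the separate, relaxed molecules of the two sides. From B3LYP-D3(BJ)/def2-SVP to ωB97M-V/def2-TZVP this step's reaction energy goes from -21.0 kcal/mol to -32.3 kcal/mol, a shift of -11.3 kcal/mol. In this class, with 110 steps counted, the shift has its median at -11.2 kcal/mol; -12.1 kcal/mol to -10.9 kcal/mol holds eight of ten; this step, one of those counted, lies inside that span. For a further step in this class, take 11.2 kcal/mol off the value at B3LYP-D3(BJ)/def2-SVP, and the result estimates that step's reaction energy at ωB97M-V/def2-TZVP; 0.9 kcal/mol is the margin (how far that span reaches from its median); such a margin covers the move from one level to the other and says nothing of the error left at the second. Worked on this step, -21.0 kcal/mol less 11.2 kcal/mol makes -32.2 kcal/mol; the calculation at ωB97M-V/def2-TZVP has -32.3 kcal/mol; the difference, 0.1 kcal/mol, is inside the margin.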